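Student: What happens to the barrier of this cycloaddition when the hydrogen on the dipole carbon is replaced by a 4-methoxyphenyl ring?

Tutor: Start with what the drawings show. In the hydrogen member the dipole is `[CH:2]#[N+:1][O-:4]`, a chain of three atoms, C2, N1 and O4, with a formal positive charge on N1 and a formal negative charge on O4. Its partner is `C[C:3]1=[CH:7]C1`, a ring of three carbons whose double bond joins C3 and C7. C3 bears a methyl group and C7 bears a hydrogen. The bond C2-C3 forms and the bond O4-C7 forms, which gives the bicyclic product `C[C@]12C=NO[C@H]1C2`. In the 4-methoxyphenyl member the dipole is `COc1ccc([C:2]#[N+:1][O-:4])cc1` and the product is `COc1ccc([C:2]2=[N:1][O:4][C@H:7]3C[C@@:3]23C)cc1`. The cyclopropene stays as it was. The group that varies sits directly on C2, an atom that gains a bond, and the atom it bonds to is the methyl-bearing C3.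

From the structures alone, a forecaster reasoned along two lines. The forecaster thought that the parent dipole has nothing to delocalise into and should bend readily toward the geometry it needs. It reasoned that the aryl ring would stabilise the ground-state dipole by conjugation, and that part of this stabilisation would be given up on the way to the saddle point. The forecaster also expected the aryl ring to get in the way of the methyl group on C3, and expected it to twist somewhat out of conjugation. Both lines led the forecaster to expect the hydrogen member to react more easily.

For the energies, the level is ωB97M-V/def2-TZVP//B3LYP-D3(BJ)/def2-SVP in the gas phase and the energies are given in electronic energy, unless something else is named; a barrier is counted from the separated molecules. On which member comes first, the blind forecast that the hydrogen member would have the lower barrier does not hold: the barrier in electronic energy above the separated molecules at ωB97M-V/def2-TZVP//B3LYP-D3(BJ)/def2-SVP in the gas phase for the 4-methoxyphenyl member, 12.0 kcal/mol, is lower than that for the hydrogen member, 13.4 kcal/mol. As to the size of the difference, the blind forecast of 4.0 kcal/mol for the gap by which the hydrogen member would lie below the other, both barriers taken in electronic energy above the separated molecules at ωB97M-V/def2-TZVP//B3LYP-D3(BJ)/def2-SVP in the gas phase, came out 5.4 kcal/mol too large. Going from one member to the other, the barrier in electronic energy above the separated molecules at ωB97M-V/def2-TZVP//B3LYP-D3(BJ)/def2-SVP in the gas phase of the 4-methoxyphenyl member lies 1.4 kcal/mol below that of the hydrogen member.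

Now look at each saddle point, where the reacting atoms form a ring of five atoms. A word on terms: by bond order is meant the Wiberg bond order in the IAO basis, at B3LYP-D3(BJ)/def2-SVP. The group stands on C2. The bond to ask about next is C2-C3, and then O4-C7. In the calculation, the two members are about the same in the mean share of their change in bond order that the two forming bonds have made, the share of its change in bond order that C2-C3 has made and the share of its change in bond order that O4-C7 has made, all at the transition state. For the aryl case, C2-C3 and O4-C7 are about equally far along at the transition state of the 4-methoxyphenyl member. On how evenly the bonds change, the synchronicity at the transition state of the 4-methoxyphenyl member, 0.94, is larger than that at the transition state of the hydrogen member, 0.86. On its place along the path, the transition state is early in both members. At the end of the step, the reaction energy in electronic energy between the separate, relaxed molecules of the two sides at ωB97M-V/def2-TZVP//B3LYP-D3(BJ)/def2-SVP in the gas phase for the hydrogen member, -71.8 kcal/mol, and that for the 4-methoxyphenyl member, -71.8 kcal/mol, are about the same. At the level of the geometries themselves, the barrier in electronic energy above the separated molecules at B3LYP-D3(BJ)/def2-SVP in the gas phase for the hydrogen member, 9.4 kcal/mol, is higher than that for the 4-methoxyphenyl member, 7.9 kcal/mol.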